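Start with what nobody disputes: all four paths set out from the same pair of molecules, `Cl/[CH:3]=[CH:5]\[CH:4]=[CH2:8]` and `O=C[CH:6]=[CH2:1]`, and each ends in a ring of six carbons that carries a chlorine and an aldehyde group. What differs? C3 carries the chlorine and C6 carries the aldehyde group, and the fork lies in how the ends are paired. On the meta paths, C8-C6 and C3-C1 form, as in `Cl/[CH:3]=[CH:5]\[CH:4]=[CH2:8].O=C[CH:6]=[CH2:1]>>O=C[C@@H:6]1[CH2:8][CH:4]=[CH:5][C@@H:3](Cl)[CH2:1]1`. On the ortho paths, C8-C1 and C3-C6 form, as in `Cl/[CH:3]=[CH:5]\[CH:4]=[CH2:8].O=C[CH:6]=[CH2:1]>>O=C[C@H:6]1[C@H:3](Cl)[CH:5]=[CH:4][CH2:8][CH2:1]1`, and the chlorine-bearing carbon ends up bonded to the aldehyde-bearing carbon.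

Each pairing then goes by two names, endo and exo, and the product sides differ in their drawn configuration: `O=C[C@@H:6]1[CH2:8][CH:4]=[CH:5][C@@H:3](Cl)[CH2:1]1` for endo meta, `O=C[C@@H:6]1[CH2:1][CH2:8][CH:4]=[CH:5][C@@H:3]1Cl` for exo ortho, `O=C[C@@H:6]1[CH2:8][CH:4]=[CH:5][C@H:3](Cl)[CH2:1]1` for exo meta and `O=C[C@@H:6]1[CH2:1][CH2:8][CH:4]=[CH:5][C@H:3]1Cl` for endo ortho. The remaining bond changes are shared by all four. C4-C5 rises to a double bond, while C8-C4, C5-C3 and C6-C1 drop to single bonds. The reacting atoms form a ring of six atoms at every transition state, with the aldehyde's carbonyl group s-cis to the reacting C6-C1 double bond on all four paths.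

What has to be known before anyone can compare them? How long are the two forming bonds at each transition state, how far have they come, and how high is each barrier? Does any one barrier stand clear of its rivals?

Any talk of progress needs a yardstick: the bond orders are of Wiberg's kind, in the IAO basis, at B3LYP-D3(BJ)/def2-SVP. Take the endo meta path. Its saddle point shows lengths of 2.52 Å for C8-C6 and 2.09 Å for C3-C1 at the transition state of the endo meta path, and the two forming bonds have made 34% of their change in bond order on average. The exo ortho path pairs the ends the other way, and the optimised structure has lengths of 2.02 Å for C8-C1 and 2.62 Å for C3-C6 at the transition state of the exo ortho path, while the two forming bonds have made 36% of their change in bond order on average. Back on the meta pairing, the exo meta path comes with lengths of 2.47 Å for C8-C6 and 2.13 Å for C3-C1 at the transition state of the exo meta path, and the two forming bonds have made 34% of their change in bond order on average. The endo ortho path completes the set with lengths of 2.03 Å for C8-C1 and 2.55 Å for C3-C6 at the transition state of the endo ortho path, and the two forming bonds have made 36% of their change in bond order on average.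

Now the energies, and the convention behind them: what follows is electronic energy at ωB97M-V/def2-TZVP on geometries from B3LYP-D3(BJ)/def2-SVP in the gas phase wherever nothing else is named, with each barrier counted from the separated molecules. How high does each path stand? In rising order of the barrier in electronic energy above the separated molecules at ωB97M-V/def2-TZVP//B3LYP-D3(BJ)/def2-SVP in the gas phase: the endo meta path, 22.3 kcal/mol, and the endo ortho path, 22.3 kcal/mol, about the same; the exo meta path, 25.7 kcal/mol, and the exo ortho path, 25.9 kcal/mol, about the same.

Can a careful reader separate the two endo paths? The barrier in electronic energy above the separated molecules at ωB97M-V/def2-TZVP//B3LYP-D3(BJ)/def2-SVP in the gas phase of the endo ortho path and that of the endo meta path lie 0.0 kcal/mol apart, which counts as about the same. What verdict does that leave? The endo ortho path and the endo meta path lie too close to name a winner. And how do the exo paths stand against the endo ortho path? The barrier in electronic energy above the separated molecules at ωB97M-V/def2-TZVP//B3LYP-D3(BJ)/def2-SVP in the gas phase of the exo ortho path lies 3.6 kcal/mol above that of the endo ortho path. The barrier in electronic energy above the separated molecules at ωB97M-V/def2-TZVP//B3LYP-D3(BJ)/def2-SVP in the gas phase of the exo meta path lies 3.4 kcal/mol above that of the endo ortho path. The series as a whole shows a range of 3.6 kcal/mol between the lowest and the highest value of the barrier in electronic energy above the separated molecules at ωB97M-V/def2-TZVP//B3LYP-D3(BJ)/def2-SVP in the gas phase in the series.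

Do the two sides of the reaction tell the paths apart as well? In rising order of the reaction energy in electronic energy between the separate, relaxed molecules of the two sides at ωB97M-V/def2-TZVP//B3LYP-D3(BJ)/def2-SVP in the gas phase: the endo meta path, -46.8 kcal/mol; the exo meta path, -45.7 kcal/mol, and the exo ortho path, -45.6 kcal/mol, and the endo ortho path, -45.5 kcal/mol, about the same.

What differs at the transition states themselves? Where on the path do they stand? The transition state is early in all four paths. How evenly do the two new bonds share the work? In rising order of the synchronicity at the transition state: the endo ortho path, 0.65, and the exo ortho path, 0.65, about the same; the endo meta path, 0.71; the exo meta path, 0.78. Which bond has come further? At the transition state of the endo meta path, C3-C1 is further along than C8-C6. C8-C1 is further along than C3-C6 at the transition state of the endo ortho path, and C8-C1 is further along than C3-C6 at the transition state of the exo ortho path.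

One question remains: how far do these barriers hang on the method? The calculation also holds a 14.8 kcal/mol barrier in electronic energy above the separated molecules at B3LYP-D3(BJ)/def2-SVP in the gas phase on the endo meta path. Beside it stands a 17.5 kcal/mol barrier in electronic energy above the separated molecules at B3LYP-D3(BJ)/def2-SVP in the gas phase on the exo ortho path. Then comes a 17.9 kcal/mol barrier in electronic energy above the separated molecules at B3LYP-D3(BJ)/def2-SVP in the gas phase on the exo meta path. The final entry is a 14.4 kcal/mol barrier in electronic energy above the separated molecules at B3LYP-D3(BJ)/def2-SVP in the gas phase on the endo ortho path.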